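How much does the barrier of this step depend on the kind of calculation, and what do I allow for on a next step of its class?

Let us begin with the groups on the reacting atoms in the reaction as drawn, `CC(C)/[CH:4]=[S+:3]/[O-:9].C[C:1](C)=[CH:8]CC#N>>CC(C)[C@@H:4]1[S:3][O:9][C@@H:8](CC#N)[C:1]1(C)C`. As drawn, from left to right, this step is a 1,3-dipolar cycloaddition of a sulfine (a thiocarbonyl oxide) to an alkene.

The sulfine is `CC(C)/[CH:4]=[S+:3]/[O-:9]`. Its carbon, C4, carries one hydrogen and an isopropyl group, and a double bond joins it to S3. S3 bears the formal positive charge and a single bond to O9, and O9 bears the formal negative charge. The alkene is `C[C:1](C)=[CH:8]CC#N`. Its two double-bonded carbons differ: C1 carries two methyl groups and no hydrogen, whereas C8 carries one hydrogen and a cyanomethyl group, a methylene with the cyano group on it. No bond of the cyano group changes.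

Now the bonds. C4-C1 forms, joining the carbon end of the sulfine to the alkene carbon with the two methyl groups. O9-C8 forms, joining the oxygen end of the sulfine to the alkene carbon with the cyanomethyl group. C4-S3 drops to a single bond, and C1-C8 drops to a single bond. At the saddle point the reacting atoms form a ring of five atoms, and the transition state is exo.

The product, `CC(C)[C@@H:4]1[S:3][O:9][C@@H:8](CC#N)[C:1]1(C)C`, is a saturated ring of five atoms with sulfur and oxygen bonded to each other in it, and the formal charges are gone. C1 now holds its two methyl groups between C4 and C8. C4 bears a hydrogen and the isopropyl group, C8 a hydrogen and the cyanomethyl group, and each is drawn as a stereocentre.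

Geometries from B3LYP-D3(BJ)/def2-SVP; on them electronic energies in the gas phase, barriers from the separated molecules. This step's barrier is 19.9 kcal/mol at M06-2X/def2-TZVP and 20.2 kcal/mol at ωB97M-V/def2-TZVP: it moves by +0.3 kcal/mol. In its class, 423 steps computed alike, the same change comes to +0.3 kcal/mol in the median and to between -0.3 kcal/mol and +0.8 kcal/mol in eight of ten: this step lies inside that span. A small median move, +0.3 kcal/mol: on a next step of this class computed alike allow for 0.6 kcal/mol around the barrier at M06-2X/def2-TZVP with the median added: so near the sum came to the barrier at ωB97M-V/def2-TZVP in eight of ten or more of these steps. On this step itself 19.9 kcal/mol with the median added gives 20.2 kcal/mol, 0.0 kcal/mol from the 20.2 kcal/mol at ωB97M-V/def2-TZVP: within that allowance.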